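`FC(F)[CH2:1][OH:4].C1C[C:7](=[O:6])C1>>FC(F)[CH:1]=[O:4].C1C[CH:7]([OH:6])C1`

`COC(OC)[CH2:1][OH:4].C1C[C:7](=[O:6])C1>>COC(OC)[CH:1]=[O:4].C1C[CH:7]([OH:6])C1`

The two reactions shown share their class: either one, taken from left to right as drawn, is an uncatalysed transfer of two hydrogens from an alcohol to a carbonyl group.

Both reactions have the same ketone on the left-hand side, cyclobutanone, with C7 as its carbonyl carbon and O6 as its oxygen, and the same ring alcohol, cyclobutanol, on the right-hand side. Beside the ketone on the left stands a primary alcohol, with O4 and H1 on C1 and H4 on O4. Beside cyclobutanol on the right stands the matching aldehyde, with C1 as its carbonyl carbon. Reading the two sides against each other, a synthetic chemist sees the same bond changes in both members. The right-hand side has two bonds that the left-hand side lacks, H1-C7 and H4-O6. Two bonds are gone, H1-C1 and O4-H4. C1-O4 rises to a double bond, and C7-O6 drops to a single bond. The one group changed is the group on C1: a carbon with two fluorines in the difluoromethyl member, a carbon with two methoxy groups in the dimethoxymethyl member. On both sides that group is bonded directly to C1, an atom whose bonds change. Its carbon stands two bonds from O4, and it lies in a separate molecule from C7 and O6.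

The same structures, those optimised in the gas phase, are used in both media; the four reaction energies are electronic energies, computed at B3LYP-D3(BJ)/def2-SVP; right-hand side less left-hand side, taken between the separate, relaxed molecules of the two sides: that is either member's reaction energy; a difference of 1.0 kcal/mol or less is too close to call; above that, the lower reaction energy is the more negative or less positive one.

In the gas phase, 13.3 kcal/mol is computed as the reaction energy of the difluoromethyl member, 10.2 kcal/mol as that of the dimethoxymethyl member, so that the dimethoxymethyl member lies 3.1 kcal/mol lower.

Taken in a conductor-like polarizable continuum model of acetonitrile, the reaction energy is 14.4 kcal/mol in the difluoromethyl member's case and 10.4 kcal/mol in the dimethoxymethyl member's; the difference comes to 4.0 kcal/mol, and the lower value belongs to the dimethoxymethyl member.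

On paper, the dimethoxymethyl member's reaction forwards and the difluoromethyl member's backwards add up to an exchange, whose energy is the dimethoxymethyl member's reaction energy less the difluoromethyl member's.

Between the gas phase and the conductor-like model of acetonitrile the shifts in reaction energy are +1.1 kcal/mol for the difluoromethyl member, +0.2 kcal/mol for the dimethoxymethyl member; the difference was -3.1 kcal/mol and becomes -4.0 kcal/mol: a change of 0.9 kcal/mol.

For this class the count runs over 242 pairs, which draw on 215 reactions: the median shift of a reaction energy is 0.8 kcal/mol in size, the median change of a difference 0.5 kcal/mol; eight in ten differences change by 1.1 kcal/mol or less; a lower member is named in the gas phase in 153 pairs; in the conductor-like model of acetonitrile that member stays lower in 143, gives way in none, and the call is too close in 10; that count includes this pair.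

Given a further pair from this class, estimate the difference in the conductor-like model of acetonitrile by the one in the gas phase; eight times out of ten the two lie within 1.1 kcal/mol; of the 153 ranked pairs the ranking survives in 143; for a single reaction energy the median shift is 0.8 kcal/mol, above the difference's 0.5 kcal/mol yet under two times that; agreement between the two settings is counted; the accuracy of the continuum model is a separate matter.

This pair: a change of 0.9 kcal/mol in the difference, within the 1.1 kcal/mol that covers eight pairs in ten; and the dimethoxymethyl member keeps the lower reaction energy from the gas phase to the conductor-like model of acetonitrile.

How often such an estimate holds was counted on some computed cases of the class; for further cases it may hold less often.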